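Bonds to make in `c1coc(-[c:3]2[n:7][n:4][cH:5][n:10][n:9]2)n1.[CH:6]#[CH:8]>>c1coc([C@@:3]23[N:7]=[N:4][C@@H:5]([N:10]=[N:9]2)[CH:6]=[CH:8]3)n1`: C5-C6 and C3-C8, two new carbon-carbon bonds. The step drawn here, read from left to right, is a Diels-Alder reaction of an azine with an alkyne.

The left side has two molecules. One is a six-membered tetrazine ring, running C3, N7, N4, C5, N10, N9 and back to C3, with its two carbons opposite each other. The other is acetylene: C6 and C8 joined by a triple bond, with one hydrogen on each carbon. C3 carries an oxazole ring, attached through the oxazole carbon that stands between its oxygen and its nitrogen; C5 carries a hydrogen. The right side is one bicyclic molecule with C3 and C5 as bridgeheads, linked by three two-atom bridges: N4-N7, N10-N9 and C6-C8. No bond is lost outright. C5-N10, N9-C3, C5-N4 and N7-C3 each drops to a single bond. N10-N9 and N4-N7 each rises to a double bond. C6-C8 is a double bond on this side. C3 now has four neighbours: the oxazole carbon, N7, N9 and C8. C5 has its hydrogen, N4, N10 and C6.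

By reaction energy is meant the difference between the separate, relaxed molecules of the two sides; the comparison is of electronic energies in the gas phase; both levels are run on one set of geometries, from B3LYP-D3(BJ)/def2-SVP. For this step the calculation gives a reaction energy of -43.2 kcal/mol at B3LYP-D3(BJ)/def2-SVP and of -38.9 kcal/mol at B3LYP-D3(BJ)/def2-TZVP; that is a shift of +4.3 kcal/mol. Over 182 counted steps of this class, the same change of level shifts the reaction energy by +5.2 kcal/mol in the median, by +4.1 kcal/mol to +6.1 kcal/mol in eight of ten; this step is among those counted and lies inside that span. As to a further step of the class, the class's rule gives that step's reaction energy at B3LYP-D3(BJ)/def2-TZVP as the one at B3LYP-D3(BJ)/def2-SVP plus 5.2 kcal/mol, with a margin of 1.1 kcal/mol (how far that span reaches from its median); the margin is on the shift between the two levels alone, not on how accurate either level is. On this step: -43.2 kcal/mol plus 5.2 kcal/mol gives -38.0 kcal/mol, where B3LYP-D3(BJ)/def2-TZVP gives -38.9 kcal/mol, a gap of 0.9 kcal/mol, inside the margin; if the 5.2 kcal/mol is left out, the gap comes to 4.3 kcal/mol.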